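On seeing `O=C1C=C(O)OC1` beside `O=C=CC1(O)CO1`, the forecaster thought of a ring contraction. The labelled reaction is `O[C:1]1=[CH:7][C:3](=[O:4])[CH2:8]O1>>O[C:1]1([CH:7]=[C:3]=[O:4])O[CH2:8]1`. In the reactant the methylene carbon C8 lies between the ring oxygen and the carbonyl carbon C3. In the product C8 is bonded to C1, the carbon that bears the hydroxyl group. The C8-C3 bond breaks and the C8-C1 bond forms. A five-membered ring gives way to a three-membered ring made of C1, C8 and the ring oxygen. C3 keeps two neighbours, C7 and O4, and is drawn with a double bond to each, while the C1-C7 double bond drops to a single bond. The reacting atoms C8, C3, C7 and C1 close a ring of four atoms at the transition state.

The forecaster reasoned that a saturated carbon shifts here from one end of a three-carbon unit to the other. It reasoned that such a shift would have no open, allowed pericyclic route. The migrating carbon was therefore expected to be held only weakly by both partners at the saddle point. The forecaster judged that the product would hold two groups of high energy, a small oxygen ring and a cumulated carbonyl unit. It reasoned that the hydroxyl group on C1 could support positive character growing there, but that this help would not make up for the cost. The barrier was expected to be very high for these reasons. The forecaster held that an energy-rich product should go with a transition state close to that product. It thought that C8-C3 would already be stretched well past a single bond, and that C8-C1 would be on its way toward the length of the new ring bond. The position of the transition state was guessed to be late.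

Geometry comes into view at the saddle point of the calculation, which shows lengths of 1.83 Å for C8-C1 and 2.23 Å for C8-C3 at the transition state. For reference, the ends of the path have C8-C3 measuring 1.55 Å at the reactant end of the path and C8-C1 measuring 1.47 Å at the product end of the path. The saddle point carries a single imaginary frequency of 655i cm-1, and the path runs in one stage. Within that mode, of the stretching of the two forming and breaking bonds in the imaginary mode, C8-C1 makes up 51%.

The electronic side needs a convention: by bond order is meant the Wiberg bond order in the IAO basis, by charge the IAO charge, at B3LYP-D3(BJ)/def2-SVP. The calculation gives a bond order of 0.45 for C8-C1 at the transition state and a bond order of 0.28 for C8-C3. Expressed as progress, C8-C1 has made 47% of its change in bond order, and C8-C3 has made 70% of its change in bond order. For the pair, on average the two forming and breaking bonds stand at 58% of their change in bond order. Along the chain that ends in O4 the calculation gives a bond order of 1.51 for C3-C7, a bond order of 1.95 for C3-O4 and a bond order of 1.12 for C1-C7. The migrating carbon is described by C8 with a charge of -0.10 e at the reactant end of the path and C8 with a charge of -0.24 e at the transition state.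

The remaining question is how high the saddle point lies. The convention is this: unless something else is named, an energy here is an electronic energy at M06-2X/def2-TZVP on geometries from B3LYP-D3(BJ)/def2-SVP in the gas phase, and a barrier is counted from the minimum at the reactant end of the path. The calculation gives a barrier of 76.0 kcal/mol in electronic energy above the minimum at the reactant end of the path at M06-2X/def2-TZVP//B3LYP-D3(BJ)/def2-SVP in the gas phase. Across the methods, the same saddle point gives a barrier in electronic energy above the minimum at the reactant end of the path in the gas phase of 76.5 kcal/mol at B3LYP-D3(BJ)/def2-SVP, 76.2 kcal/mol at ωB97M-V/def2-TZVP and 76.0 kcal/mol at M06-2X/def2-TZVP. The step as a whole has a reaction energy of 38.1 kcal/mol in electronic energy between the minima at the two ends of the path at M06-2X/def2-TZVP//B3LYP-D3(BJ)/def2-SVP in the gas phase.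

The guesses can now be taken one at a time. On the new bond, the blind forecast of 1.95 Å for C8-C1 at the transition state came out 0.12 Å too long, which counts as a hit. On the bond that is given up, the forecast of 2.20 Å for C8-C3 came out 0.03 Å too short, which counts as a hit. On the position along the path, the blind forecast that the transition state would be late does not hold: this is a central transition state. On the height, the blind forecast of 55.0 kcal/mol for the barrier in electronic energy above the minimum at the reactant end of the path at M06-2X/def2-TZVP//B3LYP-D3(BJ)/def2-SVP in the gas phase came out 21.0 kcal/mol too low.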